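The bonds to make and to break are named by the atom labels of the reaction as drawn, `C/[CH:1]=[CH:8]/[CH:6]=[CH:9]/Cl.NC(=O)[CH:5]=[CH2:7]>>C[C@H:1]1[CH:8]=[CH:6][C@@H:9](Cl)[CH2:7][C@H:5]1C(N)=O`. As drawn, from left to right, this step is a Diels-Alder reaction.

Two bonds form, C1-C5 and C9-C7, and each joins an end of one molecule to an end of the other. Three bonds drop to a single bond: C1-C8 and C6-C9 in the diene, and C5-C7 in the alkene. C8-C6, drawn as a single bond in the diene, rises to a double bond. No atom leaves, and every atom of both starting molecules appears in the product.

The diene is a chain of five carbons with two double bonds, both drawn trans. C1 and C9 are its two ends. C1 carries a methyl group and one hydrogen, and C9 carries a chlorine and one hydrogen. C8 and C6, the inner carbons, carry one hydrogen each. The other molecule is acrylamide. Its alkene carbon C5 carries the primary amide group and one hydrogen, and C7 is a bare methylene end.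

The product is a six-membered carbocycle with one double bond, C8-C6. C1, C9 and C5 are now stereocentres, each drawn with a defined configuration, and they keep the methyl group, the chlorine and the amide group. C7 is now a ring methylene between C9 and C5.

The transition state is endo, with the diene s-cis, and at the saddle point the reacting atoms form a ring of six atoms.

Electronic energies in the gas phase, barriers from the separated molecules; both levels on geometries from B3LYP-D3(BJ)/def2-SVP. This step's barrier reads 10.6 kcal/mol at B3LYP-D3(BJ)/def2-SVP and 15.1 kcal/mol at B3LYP-D3(BJ)/def2-TZVP, a move by +4.5 kcal/mol. The class's own record, 3,831 steps computed alike: a median move of +4.1 kcal/mol, eight of ten from +3.3 kcal/mol to +5.1 kcal/mol: this step lies inside that span. For a next step of this class computed alike: add the class's median to the barrier at B3LYP-D3(BJ)/def2-SVP and allow for 1.0 kcal/mol: so near the sum came to the barrier at B3LYP-D3(BJ)/def2-TZVP in eight of ten or more of these steps. On this step itself 10.6 kcal/mol with the median added gives 14.7 kcal/mol, 0.4 kcal/mol from the 15.1 kcal/mol at B3LYP-D3(BJ)/def2-TZVP: within that allowance.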